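`C[CH:8]=[N+:1]=[N-:3].CO[C:6](C)=[CH2:7]`

Five atoms make the ring I have to watch: C8, N1, N3, C6 and C7. I write the step down as drawn: `C[CH:8]=[N+:1]=[N-:3].CO[C:6](C)=[CH2:7]>>CO[C@:6]1(C)[N:3]=[N:1][C@H:8](C)[CH2:7]1`. The step drawn here, read from left to right, is a 1,3-dipolar cycloaddition of a diazo compound to an alkene.

I take the left side. The diazo compound is `C[CH:8]=[N+:1]=[N-:3]`. C8 carries a methyl group and one hydrogen, and it is double-bonded to N1. N1 is the central nitrogen and bears the formal positive charge. N3 is the terminal nitrogen and bears the formal negative charge. The alkene is `CO[C:6](C)=[CH2:7]`. C6 carries a methoxy group and a methyl group. C7 is the methylene end, double-bonded to C6.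

Now the right side: `CO[C@:6]1(C)[N:3]=[N:1][C@H:8](C)[CH2:7]1`. This molecule holds a ring of five atoms. Two bonds form: C8-C7 and N3-C6. So the carbon of the diazo compound joins the methylene end of the alkene, and the terminal nitrogen joins the carbon that bears the methoxy group. N1 takes no new partner. C8-N1 drops to a single bond. C7-C6 drops to a single bond. The formal charges on N1 and N3 are gone from the drawing. C8 now holds N1, C7, a methyl group and a hydrogen. C6 now holds N3, C7, a methoxy group and a methyl group. That settles what the structures tell me.

I fix my terms next. Throughout, energies are given in electronic energy at B3LYP-D3(BJ)/def2-SVP in the gas phase and a barrier is counted from the complex of the two partners, unless something else is named. Also, the bond orders are of Wiberg's kind, in the IAO basis and the charges are IAO charges.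

How high is the barrier on the way from one side to the other? The calculation gives a barrier that comes to 19.0 kcal/mol above the complex of the two partners, in electronic energy at B3LYP-D3(BJ)/def2-SVP in the gas phase. Right beside it I put a barrier that comes to 20.9 kcal/mol above the complex of the two partners, in electronic energy at ωB97M-V/def2-TZVP//B3LYP-D3(BJ)/def2-SVP in the gas phase.

Where on the path does the transition state lie? The transition state comes at 32% of the stretch of the path in which the bonds change.

How far have the two forming bonds come at that saddle point? Early or late is judged here by the bond orders: on average the two forming bonds have come 30% of their way at the transition state (early under 40%, late over 60%), which makes it early; the place on the way, in per cent of the stretch, is a second measure. I note that along the path the bonds change in one stage.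

Now I walk the path, with my eyes on C8 and C7, and on N3 and C6. Once 50% of the stretch of the path in which the bonds change lies behind, the electronic energy at B3LYP-D3(BJ)/def2-SVP in the gas phase has come to 13.0 kcal/mol above the complex of the two partners; C8-C7 measures 1.99 Å (bond order 0.66), N3-C6 measures 2.23 Å (0.45).

I stay with the same four atoms. Then I check C8-C7 and N3-C6 once more. In the calculation, once 99% of that stretch lies behind, the energy has come to -23.7 kcal/mol; C8-C7 measures 1.56 Å (bond order 0.98), N3-C6 measures 1.68 Å (0.83). From the point at 99% of that stretch the energy has 5.6 kcal/mol yet to fall to the minimum at the product end of the path. For the whole step I write down a reaction energy that comes to -29.3 kcal/mol between the minima at the two ends of the path, in electronic energy at B3LYP-D3(BJ)/def2-SVP in the gas phase. With the geometries unchanged, a better level, ωB97M-V/def2-TZVP, gives this step a reaction energy of -38.0 kcal/mol.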